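One bond has to be made and one broken in `c1cncc(/[N:1]=[CH:6]/[C:4]2=[C:8]([CH3:9])CCC2)c1>>c1cncc([NH:1]/[CH:6]=[C:4]2/CCC[C:8]2=[CH2:9])c1`: H9-N1 forms and H9-C9 breaks. The step drawn here, read from left to right, is a [1,5] sigmatropic shift of hydrogen from a methyl group, cis to the imine carbon and facing the lone pair of nitrogen, to the nitrogen of a 1-azadiene, giving a dienamine. H9 leaves the methyl carbon C9 and ends on N1, and the chain of atoms between them has to change as well. Reading the two sides against each other, C9-C8 rises to a double bond, C8-C4 drops to a single bond, C4-C6 rises to a double bond and C6-N1 drops to a single bond. The five-membered ring that holds C4 and C8 stays closed on both sides, and the ring on N1 takes part in none of these changes.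

A sceptic asks next where the structures come from. The saddle point and the minima on both sides were optimised at B3LYP-D3(BJ)/def2-SVP, in gas phase, and each other level named below is a single point on those geometries. A barrier for this step is therefore a barrier at some level. What does a change of level do to it? How high does it stand at each level? And what becomes of the reaction energy? Energies are given in electronic energy at B3LYP-D3(BJ)/def2-SVP in the gas phase and a barrier is counted from the reactant at its lowest located minimum, unless something else is named.

Take the shifts ahead of the barriers, one level at a time. What does the first single point do to the number? In electronic energy in the gas phase, the change from B3LYP-D3(BJ)/def2-SVP to M06-2X/def2-TZVP//B3LYP-D3(BJ)/def2-SVP raises the barrier, counted from the reactant at its lowest located minimum, by 4.2 kcal/mol. The second single point uses those geometries again, so the same question goes to it. In electronic energy in the gas phase, the change from B3LYP-D3(BJ)/def2-SVP to ωB97M-V/def2-TZVP//B3LYP-D3(BJ)/def2-SVP raises the barrier, counted from the reactant at its lowest located minimum, by 4.7 kcal/mol. A third level remains, and the sceptic asks once again. In electronic energy in the gas phase, the change from B3LYP-D3(BJ)/def2-SVP to ωB97X-D/6-311+G(d,p)//B3LYP-D3(BJ)/def2-SVP raises the barrier, counted from the reactant at its lowest located minimum, by 3.8 kcal/mol.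

A shift alone leaves open the figure that it starts from and the figure that it reaches, and those have to be known too. The passage of H9 from C9 to N1 faces a 29.1 kcal/mol barrier above the reactant at its lowest located minimum, in electronic energy at B3LYP-D3(BJ)/def2-SVP in the gas phase. Next in the same order stands a 33.3 kcal/mol barrier above the reactant at its lowest located minimum, in electronic energy at M06-2X/def2-TZVP//B3LYP-D3(BJ)/def2-SVP in the gas phase. Then comes a 33.8 kcal/mol barrier above the reactant at its lowest located minimum, in electronic energy at ωB97M-V/def2-TZVP//B3LYP-D3(BJ)/def2-SVP in the gas phase. The series closes on a 32.9 kcal/mol barrier above the reactant at its lowest located minimum, in electronic energy at ωB97X-D/6-311+G(d,p)//B3LYP-D3(BJ)/def2-SVP in the gas phase.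

A barrier leaves one thing unsaid: where does the step end? The dienamine has to be set against the imine at each level as well. The calculation starts this series with a reaction energy that comes to 5.3 kcal/mol between the reactant and the product, each at its lowest located minimum, in electronic energy at B3LYP-D3(BJ)/def2-SVP in the gas phase. Next in the same order stands a reaction energy that comes to 6.2 kcal/mol between the reactant and the product, each at its lowest located minimum, in electronic energy at M06-2X/def2-TZVP//B3LYP-D3(BJ)/def2-SVP in the gas phase. Then comes a reaction energy that comes to 7.5 kcal/mol between the reactant and the product, each at its lowest located minimum, in electronic energy at ωB97M-V/def2-TZVP//B3LYP-D3(BJ)/def2-SVP in the gas phase. The series closes on a reaction energy that comes to 7.2 kcal/mol between the reactant and the product, each at its lowest located minimum, in electronic energy at ωB97X-D/6-311+G(d,p)//B3LYP-D3(BJ)/def2-SVP in the gas phase.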